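In `COC(OC)[C@H](C)[c:1]1[n:2][s:8][c:9](=O)[o:6]1>>COC(OC)[C@H](C)[C:1]#[N+:2][S-:8].O=[C:9]=[O:6]`, C1 bears a side chain attached through a stereocentre carbon that holds a hydrogen, a methyl group and a dimethoxymethyl group, and C9 bears a carbonyl oxygen outside the ring. The step drawn here, read from left to right, is a loss of carbon dioxide from a 1,3,4-oxathiazol-2-one to a nitrile sulfide. The reactant `COC(OC)[C@H](C)[c:1]1[n:2][s:8][c:9](=O)[o:6]1` is built on a five-membered ring of two carbons, one nitrogen, one sulfur and one oxygen. Within that ring, C1 is bonded to N2 and O6, N2 to S8, and C9 to S8 and O6. The product side consists of two separate molecules. One is `COC(OC)[C@H](C)[C:1]#[N+:2][S-:8]`, in which a triple bond joins C1 to N2, N2 carries a formal positive charge and the terminal S8 a formal negative charge. The other is `O=[C:9]=[O:6]`, a molecule of three atoms in which C9 is doubly bonded to O6 and to the carbonyl oxygen of the reactant. Two bonds break: C1-O6 and S8-C9. No bond joins a pair of atoms on the product side that was unbonded on the reactant side. C9-O6 rises to a double bond, and C1-N2 is drawn as a triple bond in the nitrile sulfide. Electronic energies in the gas phase are used throughout; the geometries come from B3LYP-D3(BJ)/def2-SVP and stay the same at both levels; each reaction energy is taken between the separate, relaxed molecules of the two sides. This step's reaction energy reads 9.9 kcal/mol at B3LYP/def2-SVP and 15.2 kcal/mol at B3LYP-D3(BJ)/def2-SVP, a shift of +5.3 kcal/mol. Among the 261 steps counted for this class, the same change of level shifts the reaction energy by +4.8 kcal/mol in the median, by +4.5 kcal/mol to +5.3 kcal/mol in eight of ten; this step is among those counted and lies at the upper end of that span. Given a further step of the class, the estimate of the reaction energy at B3LYP-D3(BJ)/def2-SVP is the value at B3LYP/def2-SVP plus 4.8 kcal/mol, give or take 0.5 kcal/mol (how far that span reaches from its median); such a margin covers the move from one level to the other and says nothing of the error left at the second. On this step: 9.9 kcal/mol plus 4.8 kcal/mol gives 14.7 kcal/mol, against 15.2 kcal/mol at B3LYP-D3(BJ)/def2-SVP, 0.5 kcal/mol away, inside the margin.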